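What does one need to know about a breakup like this before trusting any figure for it? On seeing `C/[N:9]=[C:7](/[CH:4]=[O:2])[NH2:1]` and the three products `[O+:2]#[C-:4]`, `C[N+:9]#[C-:7]` and `[NH3:1]`, the forecaster thought of a hydrogen handed over inside a small ring. The forecaster pictured H4 going from the formyl carbon to the amino nitrogen while C7 gives up both of its neighbours. To the forecaster a four-centre hydrogen transfer joined to two heavy-atom cleavages should cost a great deal. It reasoned that a basic lone pair on N1 as the receiver would help somewhat, and that the lone pair on N9 would steady the carbon that becomes the isocyanide end. The forecaster argued that the formyl group would have to detach from C7 and swing round for H4 to reach N1, so that C7-C4 should be strongly stretched. The forecaster thought the amino group would have to hold on to C7 while taking up the hydrogen, and it reasoned that this bond would weaken and lengthen only moderately. With one heavy-atom bond expected to be largely broken and the hydrogen in flight, the forecaster judged that the transition state should lie on the late side.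

Read off the drawn structures, the bookkeeping is plain. N1-H4 forms. C4-H4 breaks, C7-N1 breaks and C7-C4 breaks. The reacting atoms N1, C7, C4 and H4 make a ring of four at the saddle point.

Bond orders (Wiberg, IAO basis) and IAO charges are ours, at B3LYP-D3(BJ)/def2-SVP on the geometries of the data set of Grambow, Pattanaik and Green, as is any energy named at that level. The saddle point and the energies at ωB97X-D3/def2-TZVP are that set's own: electronic energies in the gas phase, each side as the set optimised it, the molecules of a side together as one complex. The set checked that the motion of the imaginary mode fits the bonds that change, and it reports no path followed down from the saddle point.

How long is the bond between C7 and the amino nitrogen? The optimised structures have C7-N1 at 1.36 Å in the reactant and C7-N1 at 1.55 Å at the transition state. On this bond, the forecast of 1.55 Å for C7-N1 was exactly right, which counts as a hit.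

What of the formyl carbon? Here the geometry shows C7-C4 at 1.50 Å in the reactant, against C7-C4 at 1.76 Å at the transition state. The forecast of 2.10 Å for C7-C4 was 0.34 Å too long.

Where is the hydrogen? The bond it gives up stands as C4-H4 at 1.10 Å in the reactant and C4-H4 at 1.66 Å at the transition state. The bond it makes appears as N1-H4 at 1.15 Å, to be set beside N1-H4 at 1.01 Å in the products' complex.

Lengths alone say nothing about shares, and the bond orders have to be asked. For the two bonds to hydrogen, C4-H4 has made 68% of its change in bond order at the transition state, and N1-H4 has made 61% of its change in bond order. For the two bonds at C7, C7-N1 has made 31% of its change in bond order, and C7-C4 has made 24% of its change in bond order. Pair by pair, at the transition state, C4-H4 is further along than C7-C4, and at the transition state, N1-H4 is further along than C7-N1. What do the charges do at the carbon that gives up H4? The analysis assigns 0.25 e on C4 in the reactant and -0.01 e on C4 at the transition state. The hydrogen itself carries 0.11 e on H4 in the reactant and 0.23 e on H4 at the transition state. The spread among the four bonds is condensed in a synchronicity of 0.73 at the transition state. Over the whole set, the four forming and breaking bonds have made 46% of their change in bond order on average at the transition state. As to where the saddle point lies between the two sides, the blind forecast that the transition state would be late does not hold: the saddle point is central.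

Is this stationary point a proper saddle? The frequencies contain a single imaginary frequency of 722i cm-1.

Now the energies. Between the two sides the calculation finds a 26.6 kcal/mol reaction energy. The way back has a reverse barrier of 58.8 kcal/mol above the products' complex. How high is the forward climb? It comes out as a barrier above the reactant that comes to 85.4 kcal/mol. On that height, the blind forecast of 75.0 kcal/mol for the barrier was 10.4 kcal/mol too low. A second calculation, at the more reliable ωB97M-V/def2-TZVP//B3LYP-D3(BJ)/def2-SVP, gives this step a forward barrier of 74.9 kcal/mol and a reaction energy of +13.1 kcal/mol.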